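`CC(=O)[C:1]#[N+:8][O-:3].N#C[C:5]1=[CH:7]CCC1=O`

Before any number is quoted, ask what has to happen to the atoms. C1-C7 forms and O3-C5 forms; these are the two new bonds. Within the drawn structures, C1-N8 goes from triple to double and C7-C5 drops to a single bond. The reactants are `CC(=O)[C:1]#[N+:8][O-:3]` and `N#C[C:5]1=[CH:7]CCC1=O`, and the product is `CC(=O)[C:1]1=[N:8][O:3][C@:5]2(C#N)C(=O)CC[C@H:7]12`. C1 carries an acetyl group, C5 carries a cyano group and lies next to the ring ketone, and C7 bears a hydrogen. At the transition state the reacting atoms form a ring of five atoms.

What is open? How high is the saddle point? Counted from where? And how does the answer depend on the method chosen for the energy?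

A barrier means nothing until its convention is fixed. Here it is: unless something else is named, an energy here is an electronic energy at ωB97M-V/def2-TZVP on geometries from B3LYP-D3(BJ)/def2-SVP in the gas phase, and a barrier is counted from the separated molecules. With that settled, the calculation gives a barrier of 10.5 kcal/mol in electronic energy above the separated molecules at ωB97M-V/def2-TZVP//B3LYP-D3(BJ)/def2-SVP in the gas phase.

Is that the only honest zero? From which other starting point can the climb to this saddle point be counted? For the same saddle point one also finds a barrier of 18.9 kcal/mol in electronic energy above the complex of the two partners at ωB97M-V/def2-TZVP//B3LYP-D3(BJ)/def2-SVP in the gas phase.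

How far apart do the two zeros lie at the level that supplied the geometries? There, counted from the complex of the two partners the barrier in electronic energy at B3LYP-D3(BJ)/def2-SVP in the gas phase is 11.0 kcal/mol higher than counted from the separated molecules. One caution: in a basis of this size each partner borrows the other's basis functions once the two are close, which lowers the complex and the transition state by a few kcal/mol against the separated molecules (basis-set superposition).

Next question: what do other methods say on the very same structures? Set side by side, on the geometries optimised at B3LYP-D3(BJ)/def2-SVP, the saddle point's and those of the minima on both sides, the barrier in electronic energy above the separated molecules in the gas phase comes to 4.5 kcal/mol at B3LYP-D3(BJ)/def2-SVP, 8.0 kcal/mol at B3LYP-D3(BJ)/def2-TZVP, 4.6 kcal/mol at PBE0-D3(BJ)/def2-SVP, 12.3 kcal/mol at ωB97X-D/def2-TZVP and 10.5 kcal/mol at ωB97M-V/def2-TZVP. Each can also be read as a step away from the level of the geometry. A change of basis alone comes first: going from B3LYP-D3(BJ)/def2-SVP to B3LYP-D3(BJ)/def2-TZVP//B3LYP-D3(BJ)/def2-SVP, in electronic energy in the gas phase, raises the barrier, counted from the separated molecules, by 3.5 kcal/mol. A change of functional alone comes next: going from B3LYP-D3(BJ)/def2-SVP to PBE0-D3(BJ)/def2-SVP//B3LYP-D3(BJ)/def2-SVP, in electronic energy in the gas phase, moves the barrier, counted from the separated molecules, by 0.0 kcal/mol, which counts as about the same. With both changed, going from B3LYP-D3(BJ)/def2-SVP to ωB97X-D/def2-TZVP//B3LYP-D3(BJ)/def2-SVP, in electronic energy in the gas phase, raises the barrier, counted from the separated molecules, by 7.8 kcal/mol.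

What remains is the medium. Does a continuum around the molecules move the barrier, and does the choice of model matter? For acetonitrile in the first model, going from the gas phase to a conductor-like polarizable continuum model of acetonitrile at B3LYP-D3(BJ)/def2-SVP, in electronic energy, raises the barrier, counted from the separated molecules, by 1.1 kcal/mol. In the second model, going from the gas phase to the SMD (solvation model based on density) continuum model of acetonitrile at B3LYP-D3(BJ)/def2-SVP, in electronic energy, raises the barrier, counted from the separated molecules, by 1.5 kcal/mol. For toluene, going from the gas phase to a conductor-like polarizable continuum model of toluene at B3LYP-D3(BJ)/def2-SVP, in electronic energy, moves the barrier, counted from the separated molecules, by 0.6 kcal/mol, which counts as about the same. Finally, going from the gas phase to the SMD (solvation model based on density) continuum model of toluene at B3LYP-D3(BJ)/def2-SVP, in electronic energy, raises the barrier, counted from the separated molecules, by 2.2 kcal/mol.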